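How high is the barrier for `C[C@@:6](c1cc(F)cc(F)c1)([CH2:3][CH:9]=[CH2:7])[CH:4]=[CH2:2]>>C/[C:6](c1cc(F)cc(F)c1)=[CH:4]/[CH2:2][CH2:7][CH:9]=[CH2:3]`, and how much does that number depend on the level of theory?

Start with the bonds that have to be made and broken. C7-C2 forms and C3-C6 breaks. Read the two drawings side by side and you see what else must change: C7-C9 drops to a single bond, C9-C3 rises to a double bond, C4-C2 drops to a single bond and C6-C4 rises to a double bond. C6 is the carbon that holds the methyl group and the difluorophenyl ring, and in the product it stands in a double bond to C4. As drawn, from left to right, this step is a Cope rearrangement. At the saddle point the reacting atoms form a ring of six atoms, in the chair shape.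

The saddle point and the minima on both sides were optimised at B3LYP-D3(BJ)/def2-SVP in the gas phase. Every other level you meet here is a single point on those geometries: the structures stay, and only the energy is worked out anew. Two questions stand open. What barrier does each level give on these geometries? And how far does each number lie from the one at the geometry's own level?

Before any number, one convention. Unless something else is named, barriers are counted from the reactant at its lowest located minimum and given in electronic energy, in the gas phase, at B3LYP-D3(BJ)/def2-SVP. On that footing the step has a barrier that comes to 30.7 kcal/mol in electronic energy above the reactant at its lowest located minimum at B3LYP-D3(BJ)/def2-SVP in the gas phase. The first single point gives a barrier that comes to 33.2 kcal/mol in electronic energy above the reactant at its lowest located minimum at B3LYP/def2-SVP//B3LYP-D3(BJ)/def2-SVP in the gas phase. Next comes a barrier that comes to 35.4 kcal/mol in electronic energy above the reactant at its lowest located minimum at M06-2X/6-31G(d)//B3LYP-D3(BJ)/def2-SVP in the gas phase. With a second basis set on the same geometries, the calculation has a barrier that comes to 35.9 kcal/mol in electronic energy above the reactant at its lowest located minimum at M06-2X/6-311+G(d,p)//B3LYP-D3(BJ)/def2-SVP in the gas phase. A further functional enters with a barrier that comes to 38.1 kcal/mol in electronic energy above the reactant at its lowest located minimum at ωB97X-D/6-311+G(d,p)//B3LYP-D3(BJ)/def2-SVP in the gas phase. Its second basis set brings a barrier that comes to 38.1 kcal/mol in electronic energy above the reactant at its lowest located minimum at ωB97X-D/def2-TZVP//B3LYP-D3(BJ)/def2-SVP in the gas phase.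

Now the reaction energies. The step carries a -5.7 kcal/mol reaction energy in electronic energy between the reactant and the product, each at its lowest located minimum at B3LYP-D3(BJ)/def2-SVP in the gas phase. Of the single points, the first gives a -8.2 kcal/mol reaction energy in electronic energy between the reactant and the product, each at its lowest located minimum at B3LYP/def2-SVP//B3LYP-D3(BJ)/def2-SVP in the gas phase. Then come a -4.5 kcal/mol reaction energy in electronic energy between the reactant and the product, each at its lowest located minimum at M06-2X/6-31G(d)//B3LYP-D3(BJ)/def2-SVP in the gas phase and a -3.1 kcal/mol reaction energy in electronic energy between the reactant and the product, each at its lowest located minimum at M06-2X/6-311+G(d,p)//B3LYP-D3(BJ)/def2-SVP in the gas phase. The remaining two are a -4.4 kcal/mol reaction energy in electronic energy between the reactant and the product, each at its lowest located minimum at ωB97X-D/6-311+G(d,p)//B3LYP-D3(BJ)/def2-SVP in the gas phase and a -5.0 kcal/mol reaction energy in electronic energy between the reactant and the product, each at its lowest located minimum at ωB97X-D/def2-TZVP//B3LYP-D3(BJ)/def2-SVP in the gas phase.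

That leaves your second question, the distance of each barrier from the geometry's own level, taken in the same order. The dispersion term comes up at the start. At B3LYP-D3(BJ)/def2-SVP, in electronic energy, the D3(BJ) dispersion term lowers the barrier, counted from the reactant at its lowest located minimum, by 2.5 kcal/mol. Turning to the single points, going from B3LYP-D3(BJ)/def2-SVP to M06-2X/6-31G(d)//B3LYP-D3(BJ)/def2-SVP, in electronic energy in the gas phase, raises the barrier, counted from the reactant at its lowest located minimum, by 4.7 kcal/mol. With the second basis set, going from B3LYP-D3(BJ)/def2-SVP to M06-2X/6-311+G(d,p)//B3LYP-D3(BJ)/def2-SVP, in electronic energy in the gas phase, raises the barrier, counted from the reactant at its lowest located minimum, by 5.2 kcal/mol. Then, going from B3LYP-D3(BJ)/def2-SVP to ωB97X-D/6-311+G(d,p)//B3LYP-D3(BJ)/def2-SVP, in electronic energy in the gas phase, raises the barrier, counted from the reactant at its lowest located minimum, by 7.4 kcal/mol. Finally, going from B3LYP-D3(BJ)/def2-SVP to ωB97X-D/def2-TZVP//B3LYP-D3(BJ)/def2-SVP, in electronic energy in the gas phase, raises the barrier, counted from the reactant at its lowest located minimum, by 7.4 kcal/mol.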